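Notes to self, starting at the reactant end, where the two partners are still two separate molecules. The first is `C/[N+:3]([CH2-:6])=[CH:5]\C#N`. Its central atom N3 carries a formal positive charge and a methyl group. On one side of N3 sits the methylene carbon C6, drawn with the formal negative charge. On the other side sits C5, drawn with a double bond to N3 and bearing the cyano group. The second partner is `CO[CH:1]=[CH2:2]`, a vinyl ether in which C1 bears the methoxy group and C2 is the unsubstituted methylene end.

The product is `CO[C@H:1]1[C@H:5](C#N)[N:3](C)[CH2:6][CH2:2]1`. This molecule holds a five-membered ring.

Reading the two sides against each other gives the bond list. C5-C1 forms, which puts the carbon with the cyano group next to the carbon with the methoxy group. C6-C2 forms, which joins the two methylene ends. C1-C2 drops to a single bond, and so does N3-C5. Both formal charges of the first partner are gone in the product as drawn. The transition state has the exo shape.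

Questions to carry along the path. How long are the two new bonds at each point I stop at, and what are their bond orders? Where on the path does the transition state lie? How high is the barrier? Does the path run through in one go, or is there a stop on the way?

Conventions, stated once: by bond order is meant the Wiberg bond order in the IAO basis, by charge the IAO charge. For the energies, the level is B3LYP-D3(BJ)/def2-SVP in the gas phase and the energies are given in electronic energy, unless something else is named; a barrier is counted from the complex of the two partners.

The first stop is on the reactant side of the path, and the things to look at are the two carbon-carbon distances between the partners and the energy. In the calculation, 25% into the stretch of the path in which the bonds change, the electronic energy at B3LYP-D3(BJ)/def2-SVP in the gas phase stands at 4.7 kcal/mol above the complex of the two partners; C5-C1 is 2.62 Å long (bond order 0.16), C6-C2 is 2.36 Å long (0.25).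

Now the saddle point itself. Its place comes out like this: the transition state lies at 31% of the stretch of the path in which the bonds change. On the character of that point, judged by how far the bond changes have come, the transition state is early. The top of the profile corresponds to a barrier in electronic energy above the complex of the two partners at B3LYP-D3(BJ)/def2-SVP in the gas phase that comes to 4.9 kcal/mol. Single points on the same geometries yield a barrier in electronic energy above the complex of the two partners at ωB97M-V/def2-TZVP//B3LYP-D3(BJ)/def2-SVP in the gas phase that comes to 7.2 kcal/mol.

Next, how each new bond moves through its own change. For the bond between the two substituted carbons, C5-C1 reaches half of its change at 56% of the stretch of the path in which the bonds change. For the bond between the two methylene ends, C6-C2 reaches half of its change at 42% of that stretch. On the question of a stop on the way, the path has a single stage.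

The last stop is the product end of the stretch, with the same two distances and the energy to look at: 100% into the stretch of the path in which the bonds change, the electronic energy at B3LYP-D3(BJ)/def2-SVP in the gas phase stands at 36.3 kcal/mol below the complex of the two partners; C5-C1 is 1.78 Å long (bond order 0.83), C6-C2 is 1.55 Å long (0.98).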